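`N#[C:9][O:7]C[C:6](N)=[O:2]`

Read along the chain of the starting molecule: a cyano group sits on O7, O7 sits on a methylene carbon, and that methylene is joined to C6, the carbonyl carbon of a primary amide, which bears O2 and an amino group: `N#[C:9][O:7]C[C:6](N)=[O:2]>>N#[C:9][O:2][C@:6]1(N)C[O:7]1`. In this step two carbon-oxygen bonds form, a carbon-oxygen bond breaks and a carbon-oxygen double bond becomes a single bond; the steps of its class, steps that start from one molecule, taken from two public data sets and computed anew, all share this pattern of bonds between the same elements. Of a structure only the changing bonds, and which of them have an atom in common, decide on membership; 10 non-hydrogen atoms is the largest member's size.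

The reactant is an open chain with no ring. Its two oxygens are drawn quite differently: O7 is a link held by single bonds between two carbons, C9 of the cyano group and the methylene carbon, while O2 is the carbonyl oxygen, bonded to C6 alone. C9 carries a triple bond to nitrogen and its one bond to oxygen. The cyano group passes from one oxygen to the other: O7-C9 breaks and C9-O2 forms. At the other end of the chain, C6-O7 forms and C6-O2 drops to a single bond. At the saddle point the reacting atoms C6, O7, C9 and O2 form a ring of four atoms. New in the product is a three-membered ring of C6, O7 and the methylene carbon. C6 now bears the ring oxygen O7, the ring methylene, the amino group and O2, and O2 bears the cyano group. C6 is drawn as a stereocentre with one defined configuration.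

Counted from the minimum at the reactant end of the path: electronic energies, gas phase, geometries from B3LYP-D3(BJ)/def2-SVP throughout. From M06-2X/def2-TZVP to ωB97M-V/def2-TZVP this step's barrier goes from 69.1 kcal/mol to 66.7 kcal/mol: by -2.4 kcal/mol. Eight of ten of the 72 steps of its class computed alike show a move between -3.9 kcal/mol and -2.4 kcal/mol, with a median of -3.0 kcal/mol: this step lies at the upper edge of that span. Take the barrier at M06-2X/def2-TZVP of a next step computed alike and add the median of its class; the barrier at ωB97M-V/def2-TZVP should lie within 0.9 kcal/mol of that: the sum lay that near in eight of ten or more of the steps counted. If nothing is added, this step's barrier at M06-2X/def2-TZVP is 2.4 kcal/mol off the one at ωB97M-V/def2-TZVP; with the median added the sum reads 66.1 kcal/mol and misses by 0.6 kcal/mol: within the allowance. This step is itself among the 72 steps counted.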